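Two bonds carry the step `N#Cc1cccc([S@:7](=O)[O:9][CH2:5][CH:1]=[CH2:4])c1>>N#Cc1cccc([S@@:7](=O)([CH2:4][CH:1]=[CH2:5])=[O:9])c1`: C4-S7 forms and C5-O9 breaks. In the reactant S7 carries the ring with the cyano group, one doubly bonded oxygen and O9, while C5 ties O9 to the allyl chain. In the product C4 is the carbon on S7, and C5 has become the free methylene end of the chain. Along the chain C4-C1 drops to a single bond and C1-C5 rises to a double bond, and on the sulfur O9-S7 rises to a double bond.

The step drawn here, read from left to right, is a [2,3] rearrangement of an allyl sulfinate to an allyl sulfone.

Which atoms take part at the saddle point? C4, C1, C5, O9 and S7 are the reacting atoms, and at the transition state they form a ring of five atoms. That structure and the minima on both sides were optimised at B3LYP-D3(BJ)/def2-SVP; every other level below is a single point on those geometries.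

How high does the barrier stand at the level of the geometry? What follows is electronic energy at B3LYP-D3(BJ)/def2-SVP in the gas phase wherever nothing else is named, with each barrier counted from the reactant at its lowest located minimum. For this step the calculation gives a 34.2 kcal/mol barrier in electronic energy above the reactant at its lowest located minimum at B3LYP-D3(BJ)/def2-SVP in the gas phase.

What do the single points say of this saddle point? Their names suggest an order, one functional after another, and within one functional one basis set after another. The opening single point brings a 34.0 kcal/mol barrier in electronic energy above the reactant at its lowest located minimum at B3LYP/6-31G(d)//B3LYP-D3(BJ)/def2-SVP in the gas phase. Next stands a 40.3 kcal/mol barrier in electronic energy above the reactant at its lowest located minimum at M06-2X/6-31G(d)//B3LYP-D3(BJ)/def2-SVP in the gas phase. The partner level with the other basis set carries a 35.9 kcal/mol barrier in electronic energy above the reactant at its lowest located minimum at M06-2X/def2-TZVP//B3LYP-D3(BJ)/def2-SVP in the gas phase. Then comes a 34.8 kcal/mol barrier in electronic energy above the reactant at its lowest located minimum at ωB97M-V/def2-TZVP//B3LYP-D3(BJ)/def2-SVP in the gas phase. The round closes with a 37.5 kcal/mol barrier in electronic energy above the reactant at its lowest located minimum at ωB97X-D/6-311+G(d,p)//B3LYP-D3(BJ)/def2-SVP in the gas phase.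

What of the two ends of the step? The drawn structures trade the bond C5-O9 for the bond C4-S7, and each level puts its own number on that exchange. The geometry's own level gives a 0.9 kcal/mol reaction energy in electronic energy between the separate, relaxed molecules of the two sides at B3LYP-D3(BJ)/def2-SVP in the gas phase, and the opening single point gives a 0.1 kcal/mol reaction energy in electronic energy between the separate, relaxed molecules of the two sides at B3LYP/6-31G(d)//B3LYP-D3(BJ)/def2-SVP in the gas phase. The next pair gives a -1.7 kcal/mol reaction energy in electronic energy between the separate, relaxed molecules of the two sides at M06-2X/6-31G(d)//B3LYP-D3(BJ)/def2-SVP in the gas phase and a -11.2 kcal/mol reaction energy in electronic energy between the separate, relaxed molecules of the two sides at M06-2X/def2-TZVP//B3LYP-D3(BJ)/def2-SVP in the gas phase. The final pair gives a -13.3 kcal/mol reaction energy in electronic energy between the separate, relaxed molecules of the two sides at ωB97M-V/def2-TZVP//B3LYP-D3(BJ)/def2-SVP in the gas phase and a -4.4 kcal/mol reaction energy in electronic energy between the separate, relaxed molecules of the two sides at ωB97X-D/6-311+G(d,p)//B3LYP-D3(BJ)/def2-SVP in the gas phase.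

How far does each single point stand from the geometry's own level on the barrier? The order of the levels stays as it was. For the opening single point, set against B3LYP-D3(BJ)/def2-SVP, B3LYP/6-31G(d)//B3LYP-D3(BJ)/def2-SVP moves the barrier, counted from the reactant at its lowest located minimum, by 0.2 kcal/mol, which counts as about the same, both in electronic energy in the gas phase. For the next one, set against B3LYP-D3(BJ)/def2-SVP, M06-2X/6-31G(d)//B3LYP-D3(BJ)/def2-SVP raises the barrier, counted from the reactant at its lowest located minimum, by 6.1 kcal/mol, both in electronic energy in the gas phase. For its partner with the other basis set, set against B3LYP-D3(BJ)/def2-SVP, M06-2X/def2-TZVP//B3LYP-D3(BJ)/def2-SVP raises the barrier, counted from the reactant at its lowest located minimum, by 1.7 kcal/mol, both in electronic energy in the gas phase. For the level after that, set against B3LYP-D3(BJ)/def2-SVP, ωB97M-V/def2-TZVP//B3LYP-D3(BJ)/def2-SVP moves the barrier, counted from the reactant at its lowest located minimum, by 0.6 kcal/mol, which counts as about the same, both in electronic energy in the gas phase. And for the closing level, set against B3LYP-D3(BJ)/def2-SVP, ωB97X-D/6-311+G(d,p)//B3LYP-D3(BJ)/def2-SVP raises the barrier, counted from the reactant at its lowest located minimum, by 3.3 kcal/mol, both in electronic energy in the gas phase.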